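`O=[N+]([O-])[C:2](/[CH:1]=[CH:4]/CCCC[CH:9]=[CH2:6])=[CH2:7]`

The nitro group sits on C2, with its formal positive charge on nitrogen and its formal negative charge on one oxygen. C2 is an inner atom of a chain of four carbons, C7, C2, C1 and C4, drawn with double bonds at C2-C7 and C4-C1. On one side of C2 stands C7, a methylene end with two hydrogens. On the other side stands C1, which carries one hydrogen. C4, at the far end of the chain, carries one hydrogen and a tether of four methylene groups. That tether ends at C9, which is double-bonded to C6, a second methylene end. The nitro group is therefore next to C7 and C1, and the only substituent on C6 and C9 is the tether at C9.

The step as drawn is `O=[N+]([O-])[C:2](/[CH:1]=[CH:4]/CCCC[CH:9]=[CH2:6])=[CH2:7]>>O=[N+]([O-])[C:2]1=[CH:1][C@H:4]2CCCC[C@H:9]2[CH2:6][CH2:7]1`. The step drawn here, read from left to right, is an intramolecular Diels-Alder reaction.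

Two bonds form, C4-C9 and C7-C6. C1-C2 rises to a double bond, while C2-C7, C4-C1 and C9-C6 each drop to a single bond. In the drawn product the nitro group stands on a six-membered ring that keeps one double bond, and a second six-membered ring, closed through the tether, shares a carbon-carbon bond with it.

Energies are given in electronic energy at B3LYP-D3(BJ)/def2-SVP in the gas phase and a barrier is counted from the minimum at the reactant end of the path, unless something else is named. In the same way, by bond order is meant the Wiberg bond order in the IAO basis.

Along the path, the pairs to watch are C4 with C9 and C7 with C6: once 4% of the stretch of the path in which the bonds change lies behind, the electronic energy at B3LYP-D3(BJ)/def2-SVP in the gas phase has come to 4.5 kcal/mol above the minimum at the reactant end of the path; C4-C9 measures 2.77 Å (bond order 0.05), C7-C6 measures 2.72 Å (0.07).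

Where along the path does the transition state lie? The transition state lies at 43% of the stretch of the path in which the bonds change.

How high does that saddle point stand? The climb comes out as a barrier of 10.9 kcal/mol in electronic energy above the minimum at the reactant end of the path at B3LYP-D3(BJ)/def2-SVP in the gas phase, and as a barrier of 16.4 kcal/mol in electronic energy above the minimum at the reactant end of the path at ωB97M-V/def2-TZVP//B3LYP-D3(BJ)/def2-SVP in the gas phase.

At the saddle point the two rings meet at C4-C9, and the ring fusion there is cis.

Is the transition state early or late by its bond orders? Early or late is judged here by the bond orders: on average the two forming bonds have come 31% of their way at the transition state (early under 40%, late over 60%), which makes it early; the place on the way, in per cent of the stretch, is a second measure. The path runs in one stage.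

Attention stays on C4-C9 and C7-C6 at the next point: once 49% of the stretch of the path in which the bonds change lies behind, the electronic energy at B3LYP-D3(BJ)/def2-SVP in the gas phase has come to 10.3 kcal/mol above the minimum at the reactant end of the path; C4-C9 measures 2.37 Å (bond order 0.32), C7-C6 measures 2.12 Å (0.47).

At 49% of that stretch the path is not yet at its end: the energy there lies 54.4 kcal/mol above the minimum at the product end of the path. For the step as drawn, the calculation gives a reaction energy of -44.1 kcal/mol in electronic energy between the minima at the two ends of the path at B3LYP-D3(BJ)/def2-SVP in the gas phase.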